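Start with what hangs on the reacting atoms in `C/[N:8]=[C:9](/[O:4][c:3]1ccc(F)cc1)C(F)(F)F`. C9 carries a trifluoromethyl group and is double-bonded to N8, and N8 bears a methyl group. O4 links C9 to C3, and C3 is a carbon of a benzene ring with a fluorine straight across from it. The step as drawn is `C/[N:8]=[C:9](\C(F)(F)F)[O:4][c:3]1ccc(F)cc1>>C[N:8]([C:9](C(F)(F)F)=[O:4])[c:3]1ccc(F)cc1`. As drawn, from left to right, this step is a Chapman rearrangement.

The ring leaves O4 and ends up on N8: C3-N8 forms and C3-O4 breaks. O4-C9 rises to a double bond and C9-N8 drops to a single bond. In `C[N:8]([C:9](=[O:4])C(F)(F)F)[c:3]1ccc(F)cc1`, N8 carries the methyl group, the ring and C9.

The forecaster reasoned that the lone pair of N8 would attack C3. It reasoned that the trifluoromethyl group on C9 would weaken N8 as an attacker. The forecaster thought that disturbing the ring at C3 would weigh heaviest on the barrier, and it guessed a figure for that barrier from the structures alone. It expected C3-N8 to shorten and develop before C3-O4 stretched much, because the ring could take up density at C3 before O4 departed. The transition state should sit near the middle of the motion. The path should run in one stage with no intermediate along the way.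

Now to the calculation. The setting, unless another is named: electronic energy, B3LYP-D3(BJ)/def2-SVP, the gas phase, with a barrier measured from the minimum at the reactant end of the path. By bond order is meant the Wiberg bond order in the IAO basis. The atoms to watch along the path are C3, N8 and O4. 1% into the stretch of the path in which the bonds change, the electronic energy at B3LYP-D3(BJ)/def2-SVP in the gas phase stands at 20.5 kcal/mol above the minimum at the reactant end of the path; C3-N8 is 2.26 Å long (bond order 0.05), C3-O4 is 1.45 Å long (0.90).

Where does the transition state lie? The transition state comes at 47% of the stretch of the path in which the bonds change. The bonds to look at there are again C3-N8 and C3-O4. 47% into the stretch of the path in which the bonds change, the electronic energy at B3LYP-D3(BJ)/def2-SVP in the gas phase stands at 44.7 kcal/mol above the minimum at the reactant end of the path; C3-N8 is 1.93 Å long (bond order 0.45), C3-O4 is 1.81 Å long (0.49). On its position, the blind forecast that the transition state would be central holds: early or late is judged here by the bond orders: on average the two forming and breaking bonds have come 47% of their way at the transition state (early under 40%, late over 60%), which makes it central; the place on the way, in per cent of the stretch, is a second measure.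

Do C3-N8 and C3-O4 change together or one after the other? C3-N8 has made half of its change by 49% of the stretch of the path in which the bonds change, and C3-O4 has made half of its change by 48% of that stretch. At the transition state, C3-O4 and C3-N8 are about equally far along. For the sequence, the blind forecast that C3-N8 would change before C3-O4 along the path stays open: the calculation does not settle it.

How high is that point? Recomputed on the same geometry, the step has a barrier of 46.6 kcal/mol above the minimum at the reactant end of the path, in electronic energy at ωB97M-V/def2-TZVP//B3LYP-D3(BJ)/def2-SVP in the gas phase. The path itself has a barrier of 44.7 kcal/mol above the minimum at the reactant end of the path, in electronic energy at B3LYP-D3(BJ)/def2-SVP in the gas phase. The blind forecast of 38.0 kcal/mol for the barrier in electronic energy above the minimum at the reactant end of the path at B3LYP-D3(BJ)/def2-SVP in the gas phase came out 6.7 kcal/mol too low.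

As for the shape of the path, the blind forecast that the path would run in one stage holds: the path has a single stage.

The point at 47% of the stretch of the path in which the bonds change is not the path's end: its energy stands 64.1 kcal/mol above the minimum at the product end of the path. The calculation finds a reaction energy of -19.4 kcal/mol between the minima at the two ends of the path, in electronic energy at B3LYP-D3(BJ)/def2-SVP in the gas phase.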